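On seeing `COC(OC)[CH2:6][OH:1].COC[CH:8]=[O:7]>>COC(OC)[CH:6]=[O:1].COC[CH2:8][OH:7]`, the forecaster pictured H6 crossing from C6 to C8 as a hydride and H1 crossing from O1 to O7 in the same motion. The step drawn here, read from left to right, is an uncatalysed transfer of two hydrogens from an alcohol to a carbonyl group. Partner A is `COC([CH2:6][OH:1])OC`, which bears O1, C6, H1 and H6, and partner B is `COC[CH:8]=[O:7]`, which bears O7 and C8.

The drawing settles what has to change. C6 carries O1, two hydrogens and an acetal carbon with two methoxy groups. C8 is doubly bonded to O7 and carries a methoxymethyl group. H6-C8 and H1-O7 form, while H6-C6 and O1-H1 break. C6-O1 rises to a double bond, and C8-O7 drops to a single bond.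

What should that motion cost? The forecaster reasoned that one shared motion would avoid the charge separation of a stepwise shift. It reasoned also that no metal and no acid would be there to organise the transfer or polarise the carbonyl, and that the barrier would get no relief from either. The two acetal oxygens should slow the release of hydride from C6 by pulling density away from that carbon, and that pull should nudge the barrier upward.

What should the transition state look like? The forecaster reasoned that the carbonyl forming at C6 would sit next to a strongly withdrawing acetal carbon. The methoxymethyl group on C8 should be a weaker withdrawing neighbour. Even so, the forecaster judged that an exchange so symmetric in look would have a central transition state.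

Where should H6 stand on its way across? The forecaster pictured the hydride in flight with H6-C6 stretched and H6-C8 slightly shorter than H6-C6.

So where does H6 stand at the saddle point? Partner A starts with H6-C6 at 1.10 Å at the reactant end of the path, and the calculation places the departing hydrogen with H6-C6 at 1.33 Å at the transition state. The forecast of 1.38 Å for H6-C6 proved 0.05 Å too long, which counts as a hit.

The receiving carbon is the next place to look. C8 ends with H6-C8 at 1.10 Å at the product end of the path, and the optimised structure has H6-C8 at 1.33 Å at the transition state. The forecast of 1.36 Å for H6-C8 proved 0.03 Å too long, which counts as a hit.

What of H1, on the oxygen side of the same saddle point? The calculation sets O1-H1 at 0.97 Å at the reactant end of the path beside O1-H1 at 1.21 Å at the transition state. On the O7 side, the structure has H1-O7 at 1.18 Å, and the path ends with H1-O7 at 0.97 Å at the product end of the path.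

How far have the bonds come in electronic terms? Bond orders are Wiberg bond orders in the IAO basis and charges are IAO charges, at B3LYP-D3(BJ)/def2-SVP. The bond order of H6-C8 at the transition state, 0.46, and that of H1-O7, 0.45, are about the same, and the bond order of H6-C6 at the transition state, 0.46, and that of O1-H1, 0.42, are about the same. The two carbon-oxygen bonds stand at a bond order of 1.33 for C6-O1 at the transition state and a bond order of 1.31 for C8-O7. The four forming and breaking bonds have made 50% of their change in bond order on average, with a synchronicity of 0.99 at the transition state. H6-C8, H1-O7, H6-C6 and O1-H1 are about equally far along at the transition state. Along the path the bonds change in one stage. The blind forecast that the transition state would be central holds: this is a central transition state.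

Which way does charge run between the partners? Partner A has given up 0.20 e of charge at the transition state, and partner B has taken up 0.20 e of charge at the transition state. At the receiving end, C8 goes from a charge of 0.30 e on C8 at the reactant end of the path to a charge of 0.14 e on C8 at the transition state. The hydrogen in flight, H6, goes from a charge of 0.13 e on H6 at the reactant end of the path to a charge of 0.10 e on H6 at the transition state.

What do the frontier orbitals of the separate partners look like? Partner A offers the HOMO of partner A at -7.2 eV at B3LYP-D3(BJ)/def2-SVP and the LUMO of partner A at 1.4 eV at B3LYP-D3(BJ)/def2-SVP. Partner B offers the HOMO of partner B at -7.2 eV at B3LYP-D3(BJ)/def2-SVP and the LUMO of partner B at -0.9 eV at B3LYP-D3(BJ)/def2-SVP. The gap from the HOMO of partner B to the LUMO of partner A at B3LYP-D3(BJ)/def2-SVP, 8.6 eV, is larger than the gap from the HOMO of partner A to the LUMO of partner B at B3LYP-D3(BJ)/def2-SVP, 6.2 eV.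

The energy remains to be settled. Unless something else is named, barriers are counted from the separated molecules and given in electronic energy, in the gas phase, at M06-2X/def2-TZVP//B3LYP-D3(BJ)/def2-SVP. Set against each other, the two sides of the step give a 1.4 kcal/mol reaction energy between the separate, relaxed molecules of the two sides, in electronic energy at M06-2X/def2-TZVP//B3LYP-D3(BJ)/def2-SVP in the gas phase. The climb itself comes out as a 28.5 kcal/mol barrier above the separated molecules, in electronic energy at M06-2X/def2-TZVP//B3LYP-D3(BJ)/def2-SVP in the gas phase. The blind forecast of 40.0 kcal/mol for the barrier in electronic energy above the separated molecules at M06-2X/def2-TZVP//B3LYP-D3(BJ)/def2-SVP in the gas phase proved 11.5 kcal/mol too high.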